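The bonds that have to be made in `F[C:7]F.C1C[CH:8]=[C:1](C2OCCO2)C1>>F[C:7]1(F)[C@H:8]2CCC[C@@:1]12C1OCCO1` are two, C7-C8 and C7-C1, and no bond is drawn as broken. The step drawn here, read from left to right, is an addition of a singlet carbene to an alkene (cyclopropanation). The carbene is difluorocarbene: C7 carries two fluorine atoms and has no other partner. The alkene is a cyclopentene with one substituent on its double bond. C8 and C1 are the two alkene carbons. C8 bears one hydrogen, while C1 bears none and holds the substituent, a dioxolane ring attached through the carbon between its two oxygen atoms. That acetal carbon carries one hydrogen. On the product side, C7 is bonded to the two fluorine atoms, to C8 and to C1. C8-C1 drops to a single bond. C7, C8 and C1 make up a cyclopropane ring, which shares the C8-C1 edge with the original carbocycle, and the product is a single bicyclic molecule. C1 now has four carbon neighbours: C7, C8, a ring methylene and the acetal carbon. C8 has C7, C1, a ring methylene and its hydrogen. The product is drawn with a defined configuration at both C8 and C1. The comparison is of electronic energies in the gas phase; a reaction energy is the difference between the separate, relaxed molecules of the two sides; both levels are run on one set of geometries, from B3LYP-D3(BJ)/def2-SVP. The reaction energy of this step is -54.8 kcal/mol at M06-2X/def2-TZVP, -51.7 kcal/mol at ωB97M-V/def2-TZVP; the shift is +3.1 kcal/mol. Over 153 counted steps of this class, the median shift is +2.9 kcal/mol and eight of ten fall between +2.3 kcal/mol and +3.4 kcal/mol; among those counted, this step lies inside that span. As to a further step of the class, its reaction energy at M06-2X/def2-TZVP plus 2.9 kcal/mol stands for the one at ωB97M-V/def2-TZVP, with a margin of 0.6 kcal/mol (how far that span reaches from its median); such a margin covers the move from one level to the other and says nothing of the error left at the second. On this step: -54.8 kcal/mol plus 2.9 kcal/mol gives -51.9 kcal/mol; the value computed at ωB97M-V/def2-TZVP is -51.7 kcal/mol, 0.2 kcal/mol away, inside the margin; if the 2.9 kcal/mol is left out, the gap comes to 3.1 kcal/mol.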